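Look at the two molecules as they are drawn before you think about any energy. The first is `CC(=O)[C:4]#[N+:9][O-:5]`. Its chain of reacting atoms is C4, N9 and O5, with a formal positive charge on N9 and a formal negative charge on O5, and an acetyl group sits on C4. The second is `CC[C:1]#[C:3]C(=O)OC`. Here C1 and C3 share a triple bond; C1 carries an ethyl group and C3 carries a methyl ester group.

What has to happen to reach `CC[c:1]1[o:5][n:9][c:4](C(C)=O)[c:3]1C(=O)OC`? Read the labels. C4-C3 forms and O5-C1 forms, and these two new bonds close a five-membered ring in the product. In that product the acetyl group on C4 and the ester group on C3 stand on neighbouring ring carbons, while the ethyl group on C1 stands next to the ring oxygen. At the saddle point the reacting atoms form a ring of five atoms.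

Now you can ask the questions that the drawing leaves open. How high is the barrier? And how does the number depend on the level that is named beside it? You need a convention before any number: energies are given in electronic energy at B3LYP-D3(BJ)/def2-SVP in the gas phase, unless something else is named, and a barrier is counted from the separated molecules. The saddle point and the minima on both sides were optimised at that level, and every other level you will meet is a single point on those geometries.

For the step itself, the optimisation level yields a barrier in electronic energy above the separated molecules at B3LYP-D3(BJ)/def2-SVP in the gas phase that comes to 6.0 kcal/mol. What lies on the product side? There the calculation finds a reaction energy in electronic energy between the separate, relaxed molecules of the two sides at B3LYP-D3(BJ)/def2-SVP in the gas phase that comes to -86.4 kcal/mol.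

Now turn to the first of the single points. You then have a barrier in electronic energy above the separated molecules at B3LYP/def2-SVP//B3LYP-D3(BJ)/def2-SVP in the gas phase that comes to 13.5 kcal/mol. Stated as a shift, at B3LYP-D3(BJ)/def2-SVP, in electronic energy, the D3(BJ) dispersion term lowers the barrier, counted from the separated molecules, by 7.6 kcal/mol.

Which level comes next? You obtain a barrier in electronic energy above the separated molecules at B3LYP/6-31G(d)//B3LYP-D3(BJ)/def2-SVP in the gas phase that comes to 11.9 kcal/mol. Against the geometry's own level, going from B3LYP-D3(BJ)/def2-SVP to B3LYP/6-31G(d)//B3LYP-D3(BJ)/def2-SVP, in electronic energy in the gas phase, raises the barrier, counted from the separated molecules, by 6.0 kcal/mol.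

Next in line is a level with a new name throughout, and it delivers a barrier in electronic energy above the separated molecules at M06-2X/6-311+G(d,p)//B3LYP-D3(BJ)/def2-SVP in the gas phase that comes to 10.8 kcal/mol. Its shift is worth noting down: going from B3LYP-D3(BJ)/def2-SVP to M06-2X/6-311+G(d,p)//B3LYP-D3(BJ)/def2-SVP, in electronic energy in the gas phase, raises the barrier, counted from the separated molecules, by 4.8 kcal/mol. The product side at the same level appears as a reaction energy in electronic energy between the separate, relaxed molecules of the two sides at M06-2X/6-311+G(d,p)//B3LYP-D3(BJ)/def2-SVP in the gas phase that comes to -88.5 kcal/mol.

Two levels remain. For one of them, going from B3LYP-D3(BJ)/def2-SVP to ωB97X-D/6-311+G(d,p)//B3LYP-D3(BJ)/def2-SVP, in electronic energy in the gas phase, raises the barrier, counted from the separated molecules, by 5.7 kcal/mol. For the other, going from B3LYP-D3(BJ)/def2-SVP to ωB97M-V/def2-TZVP//B3LYP-D3(BJ)/def2-SVP, in electronic energy in the gas phase, raises the barrier, counted from the separated molecules, by 4.1 kcal/mol.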